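I start with what is drawn. The reactant is `CC[C@@H:4](N)[C:2]#[N:8]`. C4 is a stereocentre. It carries an ethyl group, an amino group, one hydrogen and the cyano group. The cyano group is C2 joined to N8 by a triple bond, and it hangs on C4 through C2. N8 is the free end and has no other neighbour.

Now the product, `CC[C@@H:4](N)[N+:8]#[C-:2]`. The same two atoms are still joined by a triple bond. But now N8 is the atom attached to C4, with a formal positive charge, and C2 is the free end, with a formal negative charge. The ethyl group, the amino group and the hydrogen stay where they were on C4.

I list the bond changes. C4-C2 breaks. C4-N8 forms. Nothing else is redrawn. C4, C2 and N8 are the only reacting atoms, so the transition state holds a ring of three atoms. I commit to that and move on.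

What is open? Do the two bonds change at once, or one and then the other? Where on the path does the transition state lie? How high is the top? And where do the atoms stand when the bond changes are over?

I need conventions to read any of this. For the bonds, the bond orders are of Wiberg's kind, in the IAO basis and the charges are IAO charges. For the energies, the level is B3LYP-D3(BJ)/def2-SVP in the gas phase and the energies are given in electronic energy, unless something else is named; a barrier is counted from the minimum at the reactant end of the path.

The sequence comes next on my list. The calculation finds that along the path C4-C2 changes before C4-N8. I take that as settled and go on.

Now the position of the top. According to the calculation, the transition state lies at 42% of the stretch of the path in which the bonds change.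

How high is it there? The calculation gives a barrier of 48.5 kcal/mol in electronic energy above the minimum at the reactant end of the path at B3LYP-D3(BJ)/def2-SVP in the gas phase. On the same geometry, the second method gives a barrier of 47.6 kcal/mol in electronic energy above the minimum at the reactant end of the path at ωB97M-V/def2-TZVP//B3LYP-D3(BJ)/def2-SVP in the gas phase.

Now I walk the path itself. I pick the midpoint of the stretch. There I want to look at the triangle: how long is each of the two sides that meet at C4, and what bond order does each one carry? The calculation shows that at 50% of the stretch of the path in which the bonds change the electronic energy at B3LYP-D3(BJ)/def2-SVP in the gas phase is 47.8 kcal/mol above the minimum at the reactant end of the path, with C4-N8 at 2.25 Å (bond order 0.24), C4-C2 at 2.29 Å (0.22).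

I keep my eye on the same two sides. What to look at next is the end of the stretch. Which of the two atoms of the cyano unit is attached to C4 there, at what distance, and what bond order remains to the other one? I also want the energy at that place, counted from the same minimum. In the calculation, at 100% of that stretch the energy is 25.7 kcal/mol, with C4-N8 at 1.51 Å (bond order 0.85), C4-C2 at 2.46 Å (0.04).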